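I start at the reactant end of the path. The reaction as drawn is `CN[CH:5](C[CH:8]=[O:7])[OH:1]>>CN[C:5](C[CH2:8][OH:7])=[O:1]`. On the left stands `CN[CH:5]([OH:1])C[CH:8]=[O:7]`. C5 carries the methylamino nitrogen, the hydroxyl oxygen O1 with its hydrogen H1, and the hydrogen H5. A methylene group links C5 to C8. C8 is the aldehyde carbon, double-bonded to O7. On the right stands `CN[C:5](=[O:1])C[CH2:8][OH:7]`. There C5 is a carbonyl carbon bound to the nitrogen, and C8 carries a hydroxyl group.

Now I compare the two sides atom by atom. H5 sits on C5 on the left and on C8 on the right. H1 sits on O1 on the left and on O7 on the right. So two hydrogens change partners. Two bonds form: C8-H5 and O7-H1. Two bonds break: C5-H5 and O1-H1. C5-O1 rises to a double bond. C8-O7 drops to a single bond. The nitrogen and its methyl group stand outside this list, and so does the methylene group. I count the reacting atoms: C5, H5, C8, O7, H1, O1. They form a ring of six atoms at the transition state.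

That gives me my questions. Where on the path does the transition state lie? How high is it? Do the bonds change together or one after the other? I will take the path in order and answer each one as I reach it.

I need two conventions for that. The bond orders are of Wiberg's kind, in the IAO basis. Unless something else is named, an energy here is an electronic energy at B3LYP-D3(BJ)/def2-SVP in the gas phase, and a barrier is counted from the minimum at the reactant end of the path.

My first stop is near the start of the stretch, and I keep my eye on the four bonds to hydrogen. 5% into the stretch of the path in which the bonds change, the electronic energy at B3LYP-D3(BJ)/def2-SVP in the gas phase stands at 19.9 kcal/mol above the minimum at the reactant end of the path; C8-H5 is 1.98 Å long (bond order 0.04), O7-H1 is 1.73 Å long (0.09), C5-H5 is 1.15 Å long (0.84), O1-H1 is 0.98 Å long (0.77).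

Next I want the top of the climb. Where does it stand? The transition state comes at 43% of the stretch of the path in which the bonds change. Judged by how far the bond changes have come, the transition state is early.

I go to that spot and check the same four bonds again. 43% into the stretch of the path in which the bonds change, the electronic energy at B3LYP-D3(BJ)/def2-SVP in the gas phase stands at 41.2 kcal/mol above the minimum at the reactant end of the path; C8-H5 is 1.54 Å long (bond order 0.41), O7-H1 is 1.59 Å long (0.18), C5-H5 is 1.62 Å long (0.36), O1-H1 is 1.03 Å long (0.67). Still to come: at 43% of that stretch the path is not yet at its end: the energy there lies 66.4 kcal/mol above the minimum at the product end of the path. The whole step has a -25.2 kcal/mol reaction energy in electronic energy between the minima at the two ends of the path at B3LYP-D3(BJ)/def2-SVP in the gas phase.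

How high is the barrier, then? The step has a 41.2 kcal/mol barrier in electronic energy above the minimum at the reactant end of the path at B3LYP-D3(BJ)/def2-SVP in the gas phase. Beside it stands a 46.6 kcal/mol barrier in electronic energy above the minimum at the reactant end of the path at ωB97M-V/def2-TZVP//B3LYP-D3(BJ)/def2-SVP in the gas phase.

Does the path stop anywhere on the way across? The path has a single stage.

That leaves the sequence, and I take it one pair of bonds at a time. What does the hydrogen leaving C5 do against the new oxygen bond? Along the path C5-H5 changes before O7-H1. And the new carbon bond against the hydrogen leaving O1? Along the path O1-H1 lags behind C8-H5. What about the two oxygen bonds to H1? Along the path O7-H1 and O1-H1 change together.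

One more check, at the transition state itself. How do the bonds stand there, pair by pair? At the transition state, C5-H5 is further along than O1-H1. C8-H5 is further along than O7-H1 at the transition state.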